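What did the forecaster think first on seeing `c1c2OC([C@H]([C@H](O[c:10]3[cH:9][c:6](ncn3)[O:1][CH2:2][CH:5]=[CH2:3])c2cc(C#N)c1)O)(C)C>>N#Cc1ccc2c([C@@H](O[C:10]3=NC=N[C:6](=[O:1])[C@H:9]3[CH2:3][CH:5]=[CH2:2])[C@@H](C(O2)(C)C)O)c1`? The forecaster thought of one concerted pericyclic shift. The drawing shows a Claisen rearrangement of an allyl aryl ether.

Which bonds change in the drawing? In the reactant, O1 joins ring carbon C6 to the allyl group through C2. C9 is the ring carbon that stands between C6 and C10, and it bears one hydrogen. In the product, C3-C9 is a new bond and C2-O1 is lost. C9 keeps its hydrogen and now bears the allyl group through C3. O1-C6 turns into a double bond, C5-C2 becomes a double bond and C3-C5 becomes a single bond.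

What should such a step cost? The forecaster reasoned that the step must pay for the ring stabilisation lost in the keto product. It reasoned that C9 should be a good nucleophilic terminus because two oxygen-bearing carbons flank it. The forecaster thought that the ring nitrogens would make the aryloxy fragment a better leaving partner. It judged that a pyrimidine ring has less to lose than a benzene ring. The forecaster concluded that the barrier would lie slightly below that of allyl phenyl ether.

How long should the two partial bonds be? The forecaster pictured both of them as long. It reasoned that bond breaking would run a little ahead of bond making in an electron-poor ring. It expected C3-C9 to come out slightly longer than C2-O1 in the transition state.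

How high does the barrier lie? Counting starts at the starting minimum, in gas-phase electronic energy. Both geometries and energies were taken from OrbMol v2, a neural network potential. For this step the calculation arrives at a barrier that comes to 39.7 kcal/mol. The blind guess of 34.0 kcal/mol for the barrier lies 5.7 kcal/mol under the calculated value. One initial conformer lies behind the barrier.

And the energy of the product? The step has a reaction energy that comes to 7.8 kcal/mol between the two end minima.

What do the changing bonds look like at the saddle point? Bond orders are of Wiberg's kind, taken from GFN2-xTB. The two partial bonds show a C3-C9 bond order of 0.33 at the saddle point and a C2-O1 bond order of 0.33. Around the ring carbons the computed structure shows a C6-C9 bond order of 1.21, a C9-C10 bond order of 1.19 and an O1-C6 bond order of 1.44. Within the allyl part stand a C5-C2 bond order of 1.45 and a C3-C5 bond order of 1.49.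

What remains is the pair of lengths. The calculation places C2-O1 at 1.44 Å at the path's start and C2-O1 at 2.05 Å at the saddle. The forecast of 2.20 Å for C2-O1 is 0.15 Å longer than the calculated value. The forming bond appears with C3-C9 measuring 1.55 Å at the product end of the path and C3-C9 at 2.21 Å at the transition state. The guess of 2.30 Å for C3-C9 is 0.09 Å longer than the calculated value. The potential imitates ωB97M-V with def2-TZVPD. The energy of the saddle point was lowered by three tenths of a kcal/mol, a shift fitted to DFT on related steps.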